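`F[C:2]F.COC(=O)[C:3]1=[CH:1]CCC1=O>>COC(=O)[C@@:3]12C(=O)CC[C@@H:1]1[C:2]2(F)F`

`F[C:2]F.CO[C:3]1=[CH:1]CCC1=O>>CO[C@@:3]12C(=O)CC[C@@H:1]1[C:2]2(F)F`

Taken from left to right as drawn, the one reaction is an addition of a singlet carbene to an alkene (cyclopropanation) and so is the other.

One thing separates the two drawings: the group on C3, a methoxycarbonyl group in the methoxycarbonyl member and a methoxy group in the methoxy member. The methoxycarbonyl group is tied to C3 through its carbonyl carbon, the methoxy group through its oxygen. On the left-hand side of each reaction stand two molecules: difluorocarbene, which is C2 with two fluorines on it, and a cyclopentenone. That cyclopentenone is a five-membered ring with a ketone in it. Its ring double bond is C3-C1, where C1 carries a hydrogen and C3 is bonded to the ketone carbon. On the right-hand side of each stands one molecule, a bicyclic ketone in which a three-membered ring shares an edge with the five-membered ring. The right-hand side has two bonds that the left-hand side lacks: C2-C3 and C2-C1 form, and C3-C1 drops to a single bond. C1, C2 and C3 are the corners of the new ring. The changed group sits directly on C3, one of the atoms whose bonds change: on an alkene carbon on the left-hand side, on a corner of the new ring on the right-hand side.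

The structures of reactants and products were optimised once, in the gas phase, and both media use them; lower means further towards the negative; at 1.0 kcal/mol or less apart, two reaction energies are too close to call; the reaction energies compared are electronic ones, from the single level B3LYP-D3(BJ)/def2-SVP; either member's reaction energy is a difference between the separate, relaxed molecules of the two sides: right-hand side less left-hand side.

In the gas phase the methoxycarbonyl member shows a reaction energy of -49.8 kcal/mol, the methoxy member one of -45.7 kcal/mol; the two differ by 4.1 kcal/mol, with the methoxycarbonyl member the lower.

For the reaction energy in a conductor-like polarizable continuum model of acetonitrile the calculation returns -47.4 kcal/mol for the methoxycarbonyl member and -43.1 kcal/mol for the methoxy member; the methoxycarbonyl member's reaction energy is the lower of the two, by 4.3 kcal/mol.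

Run the methoxy member's reaction forwards and the methoxycarbonyl member's backwards, on paper: the energy of that exchange is the methoxy member's reaction energy less the methoxycarbonyl member's.

The shifts from the gas phase to the conductor-like model of acetonitrile are +2.4 kcal/mol (the methoxycarbonyl member) and +2.6 kcal/mol (the methoxy member); with its sign, the difference is +4.1 kcal/mol before and +4.3 kcal/mol after the change, 0.2 kcal/mol apart.

In this class, where 106 pairs of 78 reactions are counted, 0.2 kcal/mol is the median size of a difference's change, 0.4 kcal/mol that of a reaction energy's shift; in eight pairs out of ten the change is 0.5 kcal/mol or less; a lower member can be named in the gas phase in 65 pairs: in the conductor-like model of acetonitrile the same member is lower in 64, the other in none, and the call is too close in 1; this pair is part of that count.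

For one more pair from the class, estimate the difference in the conductor-like model of acetonitrile by the one in the gas phase; eight times out of ten the two lie within 0.5 kcal/mol; of the 65 ranked pairs the ranking survives in 64; for a single reaction energy the median shift is 0.4 kcal/mol, two times the difference's 0.2 kcal/mol or more; the 0.5 kcal/mol reflects how the differences scatter, not how accurate the continuum model is.

In this pair the difference changes by 0.2 kcal/mol, within the rule's 0.5 kcal/mol; the methoxycarbonyl member stays the lower member, in the gas phase and in the conductor-like model of acetonitrile.

How often such an estimate holds was counted on some computed cases of the class; for further cases it may hold less often.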